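Question: for the step `[H]/[N:1]=[C:4](\C(N)=O)[CH:9](N)[NH2:7]>>NC(=O)[C:4]1([NH2:7])[NH:1][CH:9]1N`, how high is the barrier, and how far does the number depend on the level at which it is evaluated?

Answer. The bonds come from the drawn structures. C4-N7 forms and C9-N1 forms, while C9-N7 breaks. C4-N1, drawn as a double bond in the reactant, drops to a single bond. In `[H]/[N:1]=[C:4](\C(N)=O)[CH:9](N)[NH2:7]` the amino nitrogen N7 stands on C9, next to the imine carbon C4, which also carries the amide group. In `NC(=O)[C:4]1([NH2:7])[NH:1][CH:9]1N` N7 stands on C4, and N1 bridges C4 and C9, so a ring of three atoms has closed. The amino group has moved from one carbon to its neighbour while the imine nitrogen has taken the place it left.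

At the saddle point the reacting atoms N1, C4, C9 and N7 form a ring of four atoms. The saddle point and the minima on both sides of it were optimised once, and every other level is a single point on those structures. What does the climb cost at the level of the optimisation? What does each of the other levels give for it? Before any energy, the convention: the level is B3LYP-D3(BJ)/def2-SVP in the gas phase and the energies are given in electronic energy, unless something else is named; a barrier is counted from the minimum at the reactant end of the path.

For the climb to this saddle point the calculation finds a 50.0 kcal/mol barrier in electronic energy above the minimum at the reactant end of the path at B3LYP-D3(BJ)/def2-SVP in the gas phase. Across the step stands a reaction energy in electronic energy between the minima at the two ends of the path at B3LYP-D3(BJ)/def2-SVP in the gas phase that comes to 1.2 kcal/mol.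

Next is the level that leaves out the dispersion term. Its result for the climb is a 50.5 kcal/mol barrier in electronic energy above the minimum at the reactant end of the path at B3LYP/def2-SVP//B3LYP-D3(BJ)/def2-SVP in the gas phase. As for that term itself, at B3LYP-D3(BJ)/def2-SVP, in electronic energy, the D3(BJ) dispersion term moves the barrier, counted from the minimum at the reactant end of the path, by 0.6 kcal/mol, which counts as about the same. The two minima are then separated by a reaction energy in electronic energy between the minima at the two ends of the path at B3LYP/def2-SVP//B3LYP-D3(BJ)/def2-SVP in the gas phase that comes to 1.1 kcal/mol.

What remains is the third level. Here the single points yield a 52.7 kcal/mol barrier in electronic energy above the minimum at the reactant end of the path at M06-2X/def2-TZVP//B3LYP-D3(BJ)/def2-SVP in the gas phase. For the two ends of the path they yield a reaction energy in electronic energy between the minima at the two ends of the path at M06-2X/def2-TZVP//B3LYP-D3(BJ)/def2-SVP in the gas phase that comes to -0.8 kcal/mol. Set against the level of the optimisation, in electronic energy in the gas phase, the change from B3LYP-D3(BJ)/def2-SVP to M06-2X/def2-TZVP//B3LYP-D3(BJ)/def2-SVP raises the barrier, counted from the minimum at the reactant end of the path, by 2.7 kcal/mol.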